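Two bonds have to be made in `C[CH:5]=[N+:7]=[N-:8].COC[CH:2]=[CH2:1]>>COC[C@@H:2]1[C@@H:5](C)[N:7]=[N:8][CH2:1]1`, C5-C2 and N8-C1; none has to be broken outright, while C5-N7 and C2-C1 each drop to a single bond. As drawn, from left to right, this step is a 1,3-dipolar cycloaddition of a diazo compound to an alkene.

The molecule on the left is diazoethane, `C[CH:5]=[N+:7]=[N-:8]`. Its carbon C5 carries one hydrogen and a methyl group and is doubly bonded to N7, which is doubly bonded in turn to the terminal nitrogen N8; as drawn, N7 bears a formal positive charge and N8 a formal negative charge. The alkene is allyl methyl ether, `[CH2:1]=[CH:2]COC`, with a terminal double bond between the methylene carbon C1 and C2. C2 carries one hydrogen and a methoxymethyl group, and the oxygen of that group stands on no bond that changes. The connection as drawn pairs the ends of the two molecules: C5 joins C2, the substituted end of the alkene, and the terminal nitrogen N8 joins the methylene end C1. At the transition state the reacting atoms C5, N7, N8, C1 and C2 form a ring of five atoms.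

The product, `COC[C@H:2]1[CH2:1][N:8]=[N:7][C@@H:5]1C`, holds a new five-membered ring of three carbons and two nitrogens. C5 now bears its methyl group and one hydrogen between N7 and C2, C2 bears the methoxymethyl group and one hydrogen between C5 and C1, and C1 is a methylene carbon bound to N8. N7 and N8 carry no formal charge here, and as drawn a double bond joins them on both sides of the arrow. C2 and C5 are stereocentres, each drawn with a defined configuration.

Gas phase, electronic energies, barriers from the separated molecules; the geometries come from B3LYP-D3(BJ)/def2-SVP. At B3LYP/def2-SVP this step's barrier is 15.1 kcal/mol, at B3LYP-D3(BJ)/def2-SVP 8.1 kcal/mol: a move by -7.0 kcal/mol. In its class, 633 steps computed alike, the same change comes to -8.4 kcal/mol in the median and to between -10.2 kcal/mol and -6.8 kcal/mol in eight of ten: this step lies inside that span. What to allow for on a next step of this class computed alike: 1.8 kcal/mol around the barrier at B3LYP/def2-SVP with the class's median added, as in eight of ten or more of these steps. On this step itself 15.1 kcal/mol with the median added gives 6.7 kcal/mol, 1.4 kcal/mol from the 8.1 kcal/mol at B3LYP-D3(BJ)/def2-SVP: within that allowance.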